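I begin with what the forecaster had in front of it: the drawn structures, the bonds that change, the method and the medium. It could see no energy, no length and no charge from the calculation. The reaction as drawn is `CS/[CH:8]=[CH:3]/[CH:6]=[CH2:7].Fc1cc(F)cc([CH:9]=[O:1])c1>>CS[C@H:8]1[CH:3]=[CH:6][CH2:7][C@@H:9](c2cc(F)cc(F)c2)[O:1]1`.

As drawn, from left to right, this step is a hetero-Diels-Alder reaction of a diene with a heterodienophile.

Partner A is `[CH2:7]=[CH:6]/[CH:3]=[CH:8]/SC`, which bears C3, C6, C7 and C8, and partner B is `[O:1]=[CH:9]c1cc(F)cc(F)c1`, which bears O1 and C9. I read the drawing first. Partner A is a chain of four carbons with a methylthio group on C8, and C7 is its methylene end. In partner B, C9 is the carbonyl carbon, and the ring on it carries two fluorines. Two bonds form: C7-C9 and C8-O1. C9-O1 drops to a single bond. C6-C3 rises to a double bond. C7-C6 and C3-C8 drop to single bonds. A ring of six atoms closes, and O1 is one of them.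

Now the forecast. The forecaster reasoned that the sulfur lone pair would make C7 the nucleophilic end. It reasoned that the two fluorines should enhance the electrophilic character of C9. The forecaster concluded that the contact between C7 and C9 would dominate. It expected the carbon-carbon bond to run well ahead, and it expected the carbon-oxygen bond to lag. The forecaster thought an aldehyde in the gas phase would be intrinsically harder than an all-carbon case. It also reasoned that the groups on both partners should narrow the orbital gap. It guessed one figure for the barrier from that balance. It guessed one length for each forming bond, and it expected the carbon-oxygen distance to be clearly the longer. The forecaster concluded that the transition state would be central.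

What does the saddle point look like? The calculation locates an endo transition state with a single imaginary frequency of 533i cm-1. Along the path the bonds change in one stage.

I take the carbon-carbon contact. The optimised structure has a C7-C9 distance of 1.93 Å at the transition state. The forecast of 2.06 Å for C7-C9 turned out 0.13 Å too long, which counts as a hit.

The other forming bond closes the ring. Here the structure has a C8-O1 distance of 2.17 Å. The forecast of 2.55 Å for C8-O1 turned out 0.38 Å too long.

Distances are one measure, and bond orders are another. The charges are IAO charges and the bond orders are of Wiberg's kind, in the IAO basis, at B3LYP-D3(BJ)/def2-SVP. The forming bonds carry a bond order of 0.54 for C7-C9 at the transition state and a bond order of 0.27 for C8-O1. The carbonyl bond stands at a bond order of 1.38 for C9-O1. Within partner A I read a bond order of 1.47 for C6-C3, a bond order of 1.32 for C7-C6 and a bond order of 1.40 for C3-C8.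

How far along is the step? C7-C9 has made 54% of its change in bond order, and C8-O1 has made 27% of its change in bond order. On average the two forming bonds stand at 41% of their change in bond order. The blind forecast that the transition state would be central holds: the transition state is central.

Now the energies. Unless something else is named, barriers are counted from the separated molecules and given in electronic energy, in the gas phase, at ωB97M-V/def2-TZVP//B3LYP-D3(BJ)/def2-SVP. What does bending the partners into this shape cost? For the chain I find an electronic distortion energy of partner A of 25.8 kcal/mol at B3LYP-D3(BJ)/def2-SVP in the gas phase. For the aldehyde the figure is an electronic distortion energy of partner B of 16.5 kcal/mol at B3LYP-D3(BJ)/def2-SVP in the gas phase. Against these stands an electronic interaction energy of -28.6 kcal/mol between the two distorted partners at the transition state at B3LYP-D3(BJ)/def2-SVP in the gas phase.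

The whole step comes with a reaction energy of -24.7 kcal/mol in electronic energy between the separate, relaxed molecules of the two sides at ωB97M-V/def2-TZVP//B3LYP-D3(BJ)/def2-SVP in the gas phase.

Two barriers remain. One is a 13.8 kcal/mol barrier in electronic energy above the separated molecules at B3LYP-D3(BJ)/def2-SVP in the gas phase. The other is an 18.2 kcal/mol barrier in electronic energy above the separated molecules at ωB97M-V/def2-TZVP//B3LYP-D3(BJ)/def2-SVP in the gas phase. The blind forecast of 24.0 kcal/mol for the barrier in electronic energy above the separated molecules at ωB97M-V/def2-TZVP//B3LYP-D3(BJ)/def2-SVP in the gas phase turned out 5.8 kcal/mol too high.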